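`C[C:1]1=[C:8](c2ccoc2)[O:3][C:9](=[O:6])[C:5]1=[O:7]`

O3-C9 and C9-C5 are the two bonds that have to break, and no pair of atoms that starts apart ends up bonded: `C[C:1]1=[C:8](c2ccoc2)[O:3][C:9](=[O:6])[C:5]1=[O:7]>>C[C:1]([C:8](c1ccoc1)=[O:3])=[C:5]=[O:7].[C-:9]#[O+:6]`. The step drawn here, read from left to right, is a loss of carbon monoxide from a furan-2,3-dione to an alpha-oxoketene.

The reactant `C[C:1]1=[C:8](c2ccoc2)[O:3][C:9](=[O:6])[C:5]1=[O:7]` is a five-membered ring of C1, C8, O3, C9 and C5. C1 and C8 share the ring's carbon-carbon double bond. C1 carries a methyl group, and C8 carries a furan ring, joined through a ring carbon that has no bond to the furan oxygen. O3 is the ring oxygen, bonded to C8 and to C9. C9 and C5 are neighbouring carbonyl carbons: C9 bears O6, C5 bears O7, and a single bond joins the two carbons. C9 is held in the ring by just two single bonds, the ones to O3 and to C5, and these are the two that are lost.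

With both gone the ring is open, and C9 departs with O6 as `[C-:9]#[O+:6]`, carbon monoxide. C9-O6 rises to a triple bond. O3 now stands on C8 alone, and O3-C8 rises to a double bond, while C1-C8 drops to a single bond. C5-C1 rises to a double bond. C5-O7 is drawn double on both sides. The open-chain product `C[C:1](=[C:5]=[O:7])[C:8](=[O:3])c1ccoc1` therefore has a new ketene unit, with C5 doubly bonded to both C1 and O7, and a new ketone carbonyl at C8, which keeps the furan ring. C1 keeps its methyl group.

On geometries from B3LYP-D3(BJ)/def2-SVP throughout: electronic energies in the gas phase, with barriers from the reactant at its lowest located minimum. At B3LYP-D3(BJ)/def2-SVP this step's barrier is 35.9 kcal/mol, at B3LYP-D3(BJ)/def2-TZVP 32.2 kcal/mol: a move by -3.7 kcal/mol. Among the 219 steps of its class computed alike the median move is -3.4 kcal/mol; between -4.3 kcal/mol and -2.9 kcal/mol lie eight of ten: this step lies inside that span. In eight of ten or more of these steps the class's median, added to the barrier at B3LYP-D3(BJ)/def2-SVP, gave the barrier at B3LYP-D3(BJ)/def2-TZVP to within 0.9 kcal/mol: on a next step of the class computed alike allow for that much. On this step itself 35.9 kcal/mol with the median added gives 32.5 kcal/mol, 0.3 kcal/mol from the 32.2 kcal/mol at B3LYP-D3(BJ)/def2-TZVP: within that allowance.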